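In `[H]/[N:4]=[C:3](/[C:9](O)=[N:5]/O)[NH:8]C>>C[NH:8][N:5](O)[C:9](O)=[C:3]=[NH:4]`, C3 carries a doubly bonded nitrogen, N4, with one hydrogen on it, and a methylamino nitrogen, N8, with a methyl group and one hydrogen on it, while its neighbour C9 carries a hydroxyl group and a double bond to N5, which bears a hydroxyl group of its own. Sorted by what happens to the bonds, this step stands with steps that start from one molecule, from a public data set, recomputed alike, in which likewise a nitrogen-nitrogen bond forms, a carbon-nitrogen bond breaks, a carbon-carbon single bond becomes a double bond and a carbon-nitrogen double bond becomes a single bond. For the class it counts which bonds change and which of them share an atom, nothing else in the molecule; no member has more than 9 non-hydrogen atoms. The reactant is an open chain in which N8 stands on C3 and N5 on C9, with C3 and C9 joined by a single bond and no bond between N8 and N5. The methylamino nitrogen passes from C3 to N5: the N8-N5 bond forms and the N8-C3 bond breaks. At the saddle point, N8, C3, C9 and N5 make up a ring of four atoms, and N4 lies outside it. The C9-N5 bond drops to a single bond, and the C9-C3 bond rises to a double bond. New in the product, `C[NH:8][N:5](O)[C:9](O)=[C:3]=[NH:4]`, is a cumulated unit of C9, C3 and N4: C3 now bears two double bonds, one to C9 and one to N4, and N5 now bears N8, a hydroxyl group and C9, each through a single bond. The geometries come from B3LYP-D3(BJ)/def2-SVP; the barriers, electronic energies in the gas phase, count from the minimum at the reactant end of the path. This step's barrier is 90.7 kcal/mol at B3LYP/def2-SVP and 90.2 kcal/mol at B3LYP-D3(BJ)/def2-SVP: it moves by -0.5 kcal/mol. That move has a median of -0.4 kcal/mol in its class (67 steps computed alike) and runs from -1.0 kcal/mol to 0.0 kcal/mol in eight of ten: this step lies inside that span. A small median move, -0.4 kcal/mol: the allowance is what to mind; take the barrier at B3LYP/def2-SVP of a next step computed alike and add the median of its class; the barrier at B3LYP-D3(BJ)/def2-SVP should lie within 0.6 kcal/mol of that: of the steps counted, eight of ten or more bear that out. Left as it stands, this step's 90.7 kcal/mol at B3LYP/def2-SVP lies 0.5 kcal/mol from its barrier at B3LYP-D3(BJ)/def2-SVP; the class's median added gives a sum of 90.3 kcal/mol, 0.1 kcal/mol away: within the allowance. This step is one of the 67 steps counted.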